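What is "the barrier" of this step, given that one saddle point can be quoted as several correct numbers?

In the step `COC[C:4]#[N+:2][S-:8].C[C:3](c1c(F)c(F)c(F)c(F)c1F)=[O:5]>>COC[C:4]1=[N:2][S:8][O:5][C@:3]1(C)c1c(F)c(F)c(F)c(F)c1F`, C4 carries a methoxymethyl group, with N2 and then S8 beyond it at the other end of the chain. C3 carries a methyl group and a pentafluorophenyl ring, and O5 is its carbonyl oxygen. The new bonds are C4-C3 and S8-O5, C4-N2 drops from a triple to a double bond, and C3-O5 drops to a single bond. The product holds a five-membered ring. The step drawn here, read from left to right, is a 1,3-dipolar cycloaddition of a nitrile sulfide to a carbonyl group. This way round is one of two ways in which these two partners could add; calculation alone does not settle which way such partners take in an experiment.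

How high is the saddle point, in which kind of energy, and counted from where? As to the convention, what follows is electronic energy at ωB97M-V/def2-TZVP on geometries from B3LYP-D3(BJ)/def2-SVP in the gas phase, with each barrier counted from the separated molecules, wherever nothing else is named. The calculation finds for this step a barrier of 16.6 kcal/mol in electronic energy above the separated molecules at ωB97M-V/def2-TZVP//B3LYP-D3(BJ)/def2-SVP in the gas phase. Zero-point energy enters next, with a barrier of 17.8 kcal/mol in electronic energy with zero-point energy above the separated molecules at ωB97M-V/def2-TZVP//B3LYP-D3(BJ)/def2-SVP in the gas phase. The thermal correction then yields a barrier of 17.1 kcal/mol in enthalpy above the separated molecules at ωB97M-V/def2-TZVP//B3LYP-D3(BJ)/def2-SVP in the gas phase.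

The free energy of activation is the free-energy difference between the saddle point and the starting point of the count, at a stated temperature and standard state. For this step the calculation arrives at a barrier of 32.5 kcal/mol in free energy (harmonic, 1 atm) above the separated molecules at ωB97M-V/def2-TZVP//B3LYP-D3(BJ)/def2-SVP in the gas phase. The treatment of the low modes is the next choice, and it leaves a barrier of 33.1 kcal/mol in free energy (low modes after Grimme, 1 atm) above the separated molecules at ωB97M-V/def2-TZVP//B3LYP-D3(BJ)/def2-SVP in the gas phase. The standard state is the final choice, and the harmonic treatment there yields a barrier of 30.6 kcal/mol in free energy (harmonic, 1 M) above the separated molecules at ωB97M-V/def2-TZVP//B3LYP-D3(BJ)/def2-SVP in the gas phase. The treatment of the low modes applied at that standard state leaves a barrier of 31.2 kcal/mol in free energy (low modes after Grimme, 1 M) above the separated molecules at ωB97M-V/def2-TZVP//B3LYP-D3(BJ)/def2-SVP in the gas phase.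

The count has a second possible zero: the complex that the two partners form, the minimum at the reactant end of the path. From there the step has a barrier of 23.2 kcal/mol in electronic energy above the complex of the two partners at ωB97M-V/def2-TZVP//B3LYP-D3(BJ)/def2-SVP in the gas phase. The same saddle point also carries a barrier of 28.0 kcal/mol in free energy (harmonic, 1 M) above the complex of the two partners at ωB97M-V/def2-TZVP//B3LYP-D3(BJ)/def2-SVP in the gas phase.

How far apart do the two zeros lie? Counted from the complex of the two partners the barrier in electronic energy at B3LYP-D3(BJ)/def2-SVP in the gas phase is 10.4 kcal/mol higher than counted from the separated molecules. One caution: in a basis of this size each partner borrows the other's basis functions once the two are close, which lowers the complex and the transition state by a few kcal/mol against the separated molecules (basis-set superposition).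

Where does the step lead? The path shows a -5.3 kcal/mol reaction energy in electronic energy between the minima at the two ends of the path at B3LYP-D3(BJ)/def2-SVP in the gas phase. The path also shows a -18.6 kcal/mol reaction energy in electronic energy between the minima at the two ends of the path at ωB97M-V/def2-TZVP//B3LYP-D3(BJ)/def2-SVP in the gas phase.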